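`COC(=O)[C@@:9]12[C@@H](C(N)=O)C[C@@H:2]([CH:5]=[CH:7]1)[O:3][C:1]2=O`

On seeing the structures, the forecaster thought of the lactone bridge that spans C9 and C2. The reaction as drawn is `COC(=O)[C@@:9]12[C@@H](C(N)=O)C[C@@H:2]([CH:5]=[CH:7]1)[O:3][C:1]2=O>>COC(=O)[C:9]1=[CH:7][CH:5]=[CH:2]C[C@@H]1C(N)=O.O=[C:1]=[O:3]`. As drawn, from left to right, this step is a retro-Diels-Alder loss of carbon dioxide from the bicyclic adduct of a 2-pyrone and an alkene.

The reactant is a bicycle built on a six-membered carbon ring that carries an amide group and one double bond. C9 is a quaternary carbon: it bears the methyl ester group, the lactone carbonyl carbon C1, the ring carbon C7 and the ring carbon that holds the amide group. C2 is the other bridgehead and carries the lactone oxygen O3, and C1 and O3 are bonded to each other, so the bridge runs from C9 through C1 and O3 to C2. Two bonds break in the drawing, C9-C1 and C2-O3, and the bridge leaves as carbon dioxide. In the ring that remains, C9-C7 rises to a double bond, C5-C2 rises to a double bond and C7-C5 drops to a single bond, which gives a cyclohexadiene with the ester group on C9. O3-C1 rises to a double bond in the carbon dioxide.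

The forecaster weighed the two partial cleavages against each other. Cleavage of C2-O3 would place partial negative charge on the leaving oxygen and allylic cation character on C2, spread over C5 and C7. Cleavage of C9-C1 would leave carbanion character on C9, stabilized by the ester group. The forecaster judged both of these tolerable. To the forecaster the carbon-oxygen bond was the weaker and more polarizable of the two, and it reasoned that C2-O3 should stretch further in relative terms. Both bonds should be elongated at the saddle point, and the carbon-carbon bond should be somewhat longer than the carbon-oxygen bond. The forecaster reasoned that the ester carbonyl on C9 could conjugate with the developing diene in the s-trans arrangement, and that the entropy gained on fragmentation should ease the barrier. The forecaster concluded that the transition state should be central.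

The energies come next. Unless something else is named, an energy here is a free energy (low modes after Grimme, 1 M) at ωB97M-V/def2-TZVP on geometries from B3LYP-D3(BJ)/def2-SVP in the gas phase, and a barrier is counted from the minimum at the reactant end of the path. In the calculation, on the geometries optimised at B3LYP-D3(BJ)/def2-SVP, the saddle point's and those of the minima on both sides, the barrier in free energy (low modes after Grimme, 1 M) above the minimum at the reactant end of the path in the gas phase comes to 23.9 kcal/mol at B3LYP-D3(BJ)/def2-SVP, 24.0 kcal/mol at B3LYP/6-31G(d), 22.0 kcal/mol at B3LYP-D3(BJ)/def2-TZVP, 32.9 kcal/mol at M06-2X/6-31G(d) and 31.1 kcal/mol at ωB97M-V/def2-TZVP. For the barrier, the blind forecast of 30.0 kcal/mol for the barrier in free energy (low modes after Grimme, 1 M) above the minimum at the reactant end of the path at ωB97M-V/def2-TZVP//B3LYP-D3(BJ)/def2-SVP in the gas phase lies 1.1 kcal/mol under the calculated value and counts as a hit. The whole step carries a reaction energy of -15.6 kcal/mol in free energy (low modes after Grimme, 1 M) between the minima at the two ends of the path at ωB97M-V/def2-TZVP//B3LYP-D3(BJ)/def2-SVP in the gas phase.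

The geometry comes bond by bond, opening with the carbon-carbon bond of the bridge. The optimised reactant has a C9-C1 distance of 1.55 Å at the reactant end of the path, while the saddle point has a C9-C1 distance of 1.88 Å at the transition state. The forecast of 2.25 Å for C9-C1 is 0.37 Å longer than the calculated value. On the carbon-oxygen side, the path runs from a C2-O3 distance of 1.46 Å at the reactant end of the path to a C2-O3 distance of 2.09 Å at the transition state. The forecast of 2.05 Å for C2-O3 is 0.04 Å shorter than the calculated value and counts as a hit. The guess that the carbon-carbon bond would be longer than the carbon-oxygen bond at the saddle point does not hold.

The bond orders are of Wiberg's kind, in the IAO basis and the charges are IAO charges, at B3LYP-D3(BJ)/def2-SVP. At the saddle point the calculation assigns C9-C1 with a bond order of 0.52 at the transition state and C2-O3 with a bond order of 0.30. Around the ring, the same structure holds C9-C7 with a bond order of 1.22, C5-C2 with a bond order of 1.35 and C7-C5 with a bond order of 1.52. The carbon dioxide unit has O3-C1 with a bond order of 1.53.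

How far has each of the two breaking bonds travelled? C9-C1 has covered 42% of the way to its product bond order, and C2-O3 has covered 67% of the way to its product bond order. On average the two breaking bonds stand at 54% of their change in bond order. The same geometry has a synchronicity of 0.78 at the transition state. As for the sequence, along the path C2-O3 changes before C9-C1, and the path has a single stage. On the look of the transition state, the blind forecast that the transition state would be central holds: the transition state is central.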